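A: Given `C1[C@H:5]([CH3:7])[C@@H:3]1[CH:8]=[O:1]>>C([CH:5]=[CH2:7])/[CH:3]=[CH:8]/[OH:1]`, the forecaster thought of a concerted fragmentation of the retro-ene type.

B: Read me the structures. Which atoms take part?

A: The three-membered ring carries a methyl group on C5 and a formyl group on C3. C7 is the methyl carbon, C8 the formyl carbon and O1 its oxygen. C5-C3 breaks, C7-H7 breaks, and O1-H7 forms. C7-C5 rises to a double bond, C3-C8 rises to a double bond, and C8-O1 drops to a single bond. The third ring carbon remains as a methylene between C5 and C3. The drawn product is an enol with a terminal vinyl group.

B: And what barrier would the forecaster attach to that?

A: The forecaster reasoned that the transfer would have to stretch the strong, unactivated C7-H7 with C5-C3 only partly broken. It judged the methyl group a poor hydrogen donor. It thought the formyl group would help by polarizing the accepting oxygen. The overall energy change should do little to ease the barrier. It guessed a figure for the barrier from these arguments.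

B: And the geometry?

A: The forecaster pictured a reasonably synchronous saddle point. It expected a stretched C5-C3 and a stretched C7-H7, and it guessed a length for each. The forecaster reasoned that bond breaking and forming would be balanced, and that the saddle point would lie central between the two ends.

B: Now the calculation. What length does C7-H7 reach?

A: Starting from C7-H7 measuring 1.10 Å at the reactant end of the path, the optimised path arrives at C7-H7 measuring 1.49 Å at the transition state. The forecast of 1.38 Å for C7-H7 came out 0.11 Å too short.

B: And the ring bond?

A: The calculation takes it from C5-C3 measuring 1.53 Å at the reactant end of the path to C5-C3 measuring 2.01 Å at the transition state. On the ring bond, the forecast of 2.10 Å for C5-C3 came out 0.09 Å too long, which counts as a hit.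

B: What about the oxygen's new partner?

A: The computed path has O1-H7 measuring 1.20 Å, and then O1-H7 measuring 0.97 Å at the product end of the path.

B: Lengths are one measure of the change. What is the other?

A: By bond order is meant the Wiberg bond order in the IAO basis, by charge the IAO charge, at B3LYP-D3(BJ)/def2-SVP. The computed structure carries a bond order of 0.49 for O1-H7 at the transition state, a bond order of 0.38 for C7-H7 and a bond order of 0.36 for C5-C3. The three remaining bonds show a bond order of 1.45 for C7-C5, a bond order of 1.48 for C3-C8 and a bond order of 1.34 for C8-O1.

B: How far along does that put each of the bonds that form or break?

A: O1-H7 has made 58% of its change in bond order, and C7-H7 has made 61% of its change in bond order. C5-C3 has made 61% of its change in bond order. The three forming and breaking bonds have made 60% of their change in bond order on average, with a synchronicity of 0.98 at the transition state. Along the path the bonds change in one stage. Regarding its position, the blind forecast that the transition state would be central holds: the saddle point is central.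

B: Does charge shift on the atoms around the migrating hydrogen?

A: H7 carries 0.14 e on H7 at the reactant end of the path and 0.25 e on H7 at the transition state. C7 carries -0.38 e on C7 at the reactant end of the path and -0.41 e on C7 at the transition state. O1 carries -0.39 e on O1 at the reactant end of the path and -0.42 e on O1 at the transition state.

B: That leaves the energies. How high is the climb?

A: Barriers are counted from the minimum at the reactant end of the path; unless something else is named they are given in electronic energy, in the gas phase, at ωB97M-V/def2-TZVP//B3LYP-D3(BJ)/def2-SVP. For the step as a whole the calculation gives a reaction energy in electronic energy between the minima at the two ends of the path at ωB97M-V/def2-TZVP//B3LYP-D3(BJ)/def2-SVP in the gas phase that comes to 8.1 kcal/mol. The climb itself is a barrier in electronic energy above the minimum at the reactant end of the path at ωB97M-V/def2-TZVP//B3LYP-D3(BJ)/def2-SVP in the gas phase that comes to 62.8 kcal/mol. The blind forecast of 37.0 kcal/mol for the barrier in electronic energy above the minimum at the reactant end of the path at ωB97M-V/def2-TZVP//B3LYP-D3(BJ)/def2-SVP in the gas phase came out 25.8 kcal/mol too low.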